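A: Start with the drawing: `CC(=O)O[C:3](/[CH:2]=[N:1]/C)=[N+:6]=[N-:7]>>CC(=O)O[c:3]1[cH:2][n:1](C)[n:7][n:6]1`. C3 carries the acetyloxy group through an oxygen atom, and it also carries the diazo unit, N6 and N7, with N7 at the outer end. C2, next to C3, carries one hydrogen and a double bond to N1. N1 carries the methyl group.

B: So the outer nitrogen of the diazo unit and the imine nitrogen sit at the two ends of a chain. What changes on the right-hand side?

A: N1-N7 forms. The ring in the product has five atoms, and the acetyloxy group and the methyl group both stay on it.

B: Name the step.

A: As drawn, from left to right, this step is a ring closure of an alpha-diazoimine to a 1,2,3-triazole.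

B: How high is the saddle point on the way there? And which figure do we call the barrier, given that several kinds of energy can be quoted for one saddle point?

A: Barriers are counted from the reactant at its lowest located minimum; unless something else is named they are given in electronic energy, in the gas phase, at ωB97M-V/def2-TZVP//B3LYP-D3(BJ)/def2-SVP. On that footing the step has an 8.8 kcal/mol barrier in electronic energy above the reactant at its lowest located minimum at ωB97M-V/def2-TZVP//B3LYP-D3(BJ)/def2-SVP in the gas phase.

B: Take the kinds of energy one at a time. What does zero-point energy do?

A: With that term the step has an 8.4 kcal/mol barrier in electronic energy with zero-point energy above the reactant at its lowest located minimum at ωB97M-V/def2-TZVP//B3LYP-D3(BJ)/def2-SVP in the gas phase.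

B: What exactly is the enthalpy of activation?

A: It is the heat taken up at constant pressure on going from the reactant to the saddle point. The calculation assigns the step an 8.1 kcal/mol barrier in enthalpy above the reactant at its lowest located minimum at ωB97M-V/def2-TZVP//B3LYP-D3(BJ)/def2-SVP in the gas phase.

B: And free energy, with harmonic modes?

A: Here the step has an 8.2 kcal/mol barrier in free energy (harmonic, 1 atm) above the reactant at its lowest located minimum at ωB97M-V/def2-TZVP//B3LYP-D3(BJ)/def2-SVP in the gas phase.

B: What about the other standard state?

A: The step then has an 8.2 kcal/mol barrier in free energy (harmonic, 1 M) above the reactant at its lowest located minimum at ωB97M-V/def2-TZVP//B3LYP-D3(BJ)/def2-SVP in the gas phase.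

B: Now treat the low modes differently.

A: After Grimme, the step has an 8.7 kcal/mol barrier in free energy (low modes after Grimme, 1 atm) above the reactant at its lowest located minimum at ωB97M-V/def2-TZVP//B3LYP-D3(BJ)/def2-SVP in the gas phase. With the other standard state it has an 8.7 kcal/mol barrier in free energy (low modes after Grimme, 1 M) above the reactant at its lowest located minimum at ωB97M-V/def2-TZVP//B3LYP-D3(BJ)/def2-SVP in the gas phase. Going from electronic energy to free energy (low modes after Grimme, 1 M) at B3LYP-D3(BJ)/def2-SVP in the gas phase moves the barrier, counted from the reactant at its lowest located minimum, by 0.2 kcal/mol, which counts as about the same.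

B: Where does the step lead?

A: The step has a reaction energy in electronic energy between the minima at the two ends of the path at B3LYP-D3(BJ)/def2-SVP in the gas phase that comes to -31.6 kcal/mol. It also has a reaction energy in electronic energy between the minima at the two ends of the path at ωB97M-V/def2-TZVP//B3LYP-D3(BJ)/def2-SVP in the gas phase that comes to -35.5 kcal/mol.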